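The bonds to be made between `C1CC1[C:2]#[N+:9][O-:3]` and `CC[C:6]#[C:1]C` start at C2 and O3 and end at C1 and C6, the two carbons of the carbon-carbon triple bond; as drawn, no bond in either molecule has to be broken. In the first molecule, C2 carries the cyclopropyl group and is triple-bonded to N9, and N9 is joined to O3, with a positive formal charge on N9 and a negative one on O3. In the second molecule, C6 carries an ethyl group and C1 a methyl group. The two ends of the triple bond differ, so two pairings are open.

Path 2 pairs C2 with C6 and O3 with C1: C2-C6 and O3-C1 form, and the product is `CC[c:6]1[c:2](C2CC2)[n:9][o:3][c:1]1C`. Its ring of five atoms runs O3, N9, C2, C6, C1, with the ethyl group on C6 next to C2 and the methyl group on C1 next to O3. Path 1 exchanges the partners: C2-C1 and O3-C6 form, and the product is `CC[c:6]1[o:3][n:9][c:2](C2CC2)[c:1]1C`. Here the ring of five atoms runs O3, N9, C2, C1, C6, with the methyl group on C1 next to C2 and the ethyl group on C6 next to O3.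

Three questions stand open. What are the lengths of the new bonds at each transition state? How high is each barrier? And what tells the two transition states apart?

In both paths the reacting atoms form a ring of five atoms at the transition state: O3, N9, C2 and the two carbons of the triple bond. Path 2 shows C2-C6 at 2.24 Å and O3-C1 at 2.37 Å at the transition state of path 2. Path 1 shows C2-C1 at 2.25 Å and O3-C6 at 2.35 Å at the transition state of path 1. By bond order is meant the Wiberg bond order in the IAO basis, by charge the IAO charge, at B3LYP-D3(BJ)/def2-SVP. As for the position along each path, the transition state is early in both paths.

Now the energies. The level is ωB97M-V/def2-TZVP//B3LYP-D3(BJ)/def2-SVP in the gas phase, the energies are given in electronic energy and a barrier is counted from the separated molecules, unless something else is named. Set side by side, the barrier in electronic energy above the separated molecules at ωB97M-V/def2-TZVP//B3LYP-D3(BJ)/def2-SVP in the gas phase on path 1, 16.1 kcal/mol, and that on path 2, 15.7 kcal/mol, are about the same. Expressed as a gap, the barrier in electronic energy above the separated molecules at ωB97M-V/def2-TZVP//B3LYP-D3(BJ)/def2-SVP in the gas phase of path 2 and that of path 1 lie 0.4 kcal/mol apart, which counts as about the same. Path 2 and path 1 lie too close to name a winner.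

Which atoms carry a charge that differs between the two transition states? For the atoms of the cyclopropyl-bearing molecule, the two paths are about the same in the charge on C2 and the charge on O3, all at the transition state. The carbons of the triple bond are left. The carbon that bonds to C2 is C6 on path 2 and C1 on path 1; the carbon that bonds to O3 is C1 on path 2 and C6 on path 1. Path 2 has -0.10 e on C6 at the transition state of path 2 and -0.01 e on C1. Path 1 has -0.10 e on C1 at the transition state of path 1 and -0.01 e on C6.

The two products differ in where the methyl and the ethyl group stand on the ring. For the whole step to each of them, the reaction energy in electronic energy between the separate, relaxed molecules of the two sides at ωB97M-V/def2-TZVP//B3LYP-D3(BJ)/def2-SVP in the gas phase on path 1, -83.5 kcal/mol, and that on path 2, -83.9 kcal/mol, are about the same. And the barriers at the level of the optimised geometries? The barrier in electronic energy above the separated molecules at B3LYP-D3(BJ)/def2-SVP in the gas phase on path 1, 12.1 kcal/mol, and that on path 2, 11.7 kcal/mol, are about the same.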